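How far is the barrier of a step like this one corrected, and what margin do I keep for a further step of its class?

Start with what sits at the reacting atoms. In acetic acid, `C[C:3](=O)[OH:4]`, the carbon C3 carries a methyl group, a doubly bonded oxygen and the hydroxyl oxygen O4. In propane, `C[CH2:9]C`, the central carbon C9 carries two methyl groups, the hydrogen H9 and one further hydrogen. The whole step is drawn as `C[C:3](=O)[OH:4].C[CH2:9]C>>C[C:3](=O)[CH:9](C)C.[OH2:4]`.

The class of this step gathers steps that start from two molecules, drawn from a public data set and recomputed at one level, in each of which, as here, a carbon-carbon bond forms, a hydrogen-oxygen bond forms, a carbon-hydrogen bond breaks and a carbon-oxygen bond breaks. Membership goes by the changing bonds and by which of them share an atom, not by what else the molecules bear; the largest member has 10 non-hydrogen atoms.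

Now the same changes by their labels. C3 bears two oxygens, and C3-O4 breaks at the singly bonded one, O4. On the propane side, C9-H9 breaks at the central carbon. C9-C3 forms between the carbon of the acid and that central carbon, and H9-O4 forms between the hydrogen from propane and the hydroxyl oxygen. At the saddle point C3, O4, H9 and C9 make up a ring of four atoms. In the new ketone, `C[C:3](=O)[CH:9](C)C`, C3 bears an isopropyl group through C9, and O4, now with two hydrogens, is water, `O`.

The two barriers are taken from the separated molecules; one level serves throughout, B3LYP-D3(BJ)/def2-SVP in the gas phase, for geometries and harmonic frequencies too; in this class two molecules meet at the saddle point. The zero-point energy is the vibrational energy left at absolute zero; the saddle point's share less the starting point's is added to the electronic barrier. With zero-point energy the barrier of this step reads 71.9 kcal/mol, in electronic energy 74.6 kcal/mol: they differ by the correction, -2.7 kcal/mol. Among 71 steps of this class the correction runs from -4.0 kcal/mol to -2.1 kcal/mol in four cases of five, with -3.0 kcal/mol as its median; the step told here lies inside that range. With 3.0 kcal/mol taken off, the electronic barrier met the barrier with zero-point energy within 1.0 kcal/mol in at least four of five counted steps; the same serves for a further step of the class. For this step the median correction gives 71.6 kcal/mol, the computed barrier 71.9 kcal/mol: a gap of 0.3 kcal/mol, inside the margin.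

How often such an estimate holds was counted on some computed cases of the class; for further cases it may hold less often.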